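`C[C:2](C)([C:1]#[CH:3])[O:6][S@@:8](=O)C(F)(F)F>>C[C:2](C)=[C:1]=[CH:3][S:8](=O)(C(F)(F)F)=[O:6]`

`COc1ccc([S@:8](=O)[O:6][C:2](C)(C)[C:1]#[CH:3])cc1>>COc1ccc([S:8](=O)([CH:3]=[C:1]=[C:2](C)C)=[O:6])cc1`

Taken from left to right as drawn, each of the two reactions is a [2,3] rearrangement of a propargyl sulfinate to an allenyl sulfone.

Same frame in both reactions. On the left-hand side, C2 carries two methyl groups, the alkyne carbon C1 and the oxygen O6. C1 is triple-bonded to the terminal carbon C3, which bears one hydrogen. O6 links C2 to the sulfur S8, and S8 also has a second oxygen, double-bonded. That propargyl sulfinate is the one molecule on the left in the trifluoromethyl member and in the 4-methoxyphenyl member alike. On the right-hand side of each stands one molecule again, the allenyl sulfone: S8 holds two double-bonded oxygens, one of them O6, and the allene runs from C3 through C1 to C2.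

New on the right is the bond C3-S8. Gone from the left is C2-O6. C3-C1 is triple on the left and double on the right; C1-C2 and O6-S8 are each single on the left and double on the right.

The one group changed between the members is the group on S8: a trifluoromethyl group in the trifluoromethyl member, a 4-methoxyphenyl group in the 4-methoxyphenyl member. On both sides it sits directly on S8, an atom whose bonds change. The trifluoromethyl group is attached through its carbon. The 4-methoxyphenyl group is attached through a ring carbon, and its methoxy group stands para to that carbon, further off from the changing bonds.

Gas phase and electronic energy are common to the four reaction energies; for both members the reaction energy is taken between the reactant and the product, each at its lowest located minimum, right-hand side less left-hand side; the structures of reactants and products were optimised once, at B3LYP-D3(BJ)/def2-SVP, and both levels use them; two reaction energies within 1.0 kcal/mol of each other are too close to call; otherwise the more negative one is named as the lower.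

The trifluoromethyl member's reaction energy at B3LYP-D3(BJ)/def2-SVP amounts to -1.8 kcal/mol, the 4-methoxyphenyl member's to -2.5 kcal/mol: a difference of 0.7 kcal/mol, too close to call.

Taken at ωB97M-V/def2-TZVP, the reaction energy is -12.1 kcal/mol in the trifluoromethyl member's case and -14.1 kcal/mol in the 4-methoxyphenyl member's; the 4-methoxyphenyl member's reaction energy is the lower of the two, by 2.0 kcal/mol.

The difference, the 4-methoxyphenyl member's reaction energy less the trifluoromethyl member's, is what a formal exchange would cost or give: the 4-methoxyphenyl member's reaction forwards together with the trifluoromethyl member's backwards.

On going from B3LYP-D3(BJ)/def2-SVP to ωB97M-V/def2-TZVP the reaction energy of the trifluoromethyl member shifts by -10.3 kcal/mol, the one of the 4-methoxyphenyl member by -11.6 kcal/mol; with its sign, the difference is -0.7 kcal/mol before and -2.0 kcal/mol after the change, 1.3 kcal/mol apart.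

For 39 counted pairs from 33 reactions of the class, a pair's difference changes by a median of 0.4 kcal/mol, against 12.5 kcal/mol for a reaction energy alone, both as sizes; in eight pairs out of ten the change is 1.3 kcal/mol or less; a lower member can be named at B3LYP-D3(BJ)/def2-SVP in 13 pairs: at ωB97M-V/def2-TZVP the same member is lower in 8, the other in none, and the call is too close in 5; this pair is one of the pairs counted for the class.

In the case of one more pair from this class, take the difference at ωB97M-V/def2-TZVP to be its value at B3LYP-D3(BJ)/def2-SVP: within 1.3 kcal/mol of that value eight times out of ten; in 8 of the 13 ranked pairs the lower member stays the same; for a single reaction energy the median shift is 12.5 kcal/mol: at least twice a difference's 0.4 kcal/mol; agreement between the two settings is counted; the accuracy of either level is a separate matter.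

This pair: a change of 1.3 kcal/mol in the difference, within the 1.3 kcal/mol that covers eight pairs in ten; at B3LYP-D3(BJ)/def2-SVP no lower member can be named, while at ωB97M-V/def2-TZVP the 4-methoxyphenyl member lies lower.

How often such an estimate holds was counted on some computed cases of the class; for further cases it may hold less often.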